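`CCC(=O)[C:8]1=[CH:1][S:4][C@H:5]1C>>CCC(=O)/[C:8]([CH:1]=[S:4])=[CH:5]\C`

`COc1ccc([C:8]2=[CH:1][S:4][C@@H:5]2C)cc1>>COc1ccc(/[C:8]([CH:1]=[S:4])=[CH:5]\C)cc1`

The pair shown is made of two reactions of a single class: each time, from left to right as drawn, a four-electron ring opening of a 2H-thiete.

The propanoyl member and the 4-methoxyphenyl member share one ring and one set of bond changes. On the left-hand side of each stands a four-membered ring of three carbons and one sulfur. Around that ring the atoms run C8, C1, S4, C5 and back to C8; C8 and C1 are the double-bonded pair, C1 bears a hydrogen, and C5 bears a hydrogen and a methyl group. On the right-hand side of each stands an open chain in place of that ring. There C8 is the branch point: it holds C1, which ends in sulfur, and C5, which carries the methyl group. In both reactions S4-C5 breaks. S4-C1 rises to a double bond, C8-C5 rises to a double bond, and C1-C8 drops to a single bond. The one group changed is the group on C8: a propanoyl group, joined through its carbonyl carbon, in the propanoyl member, and a 4-methoxyphenyl group, joined through the ring carbon opposite the methoxy group, in the 4-methoxyphenyl member. On both sides that group sits directly on C8, an atom whose bonds change, and next to C1 and C5.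

Both reaction energies are defined alike: the difference between the reactant and the product, each at its lowest located minimum, with the left-hand side subtracted; lower means further towards the negative; at 1.0 kcal/mol or less apart, two reaction energies are too close to call; the same structures, those optimised at B3LYP-D3(BJ)/def2-SVP, are used at both levels; the four reaction energies are electronic energies, computed for the gas phase.

At B3LYP-D3(BJ)/def2-SVP the reaction energy of the propanoyl member is -0.6 kcal/mol and that of the 4-methoxyphenyl member -4.3 kcal/mol; the two differ by 3.7 kcal/mol, with the 4-methoxyphenyl member the lower.

The propanoyl member has a reaction energy of 3.2 kcal/mol at ωB97M-V/def2-TZVP, the 4-methoxyphenyl member one of -0.1 kcal/mol, so that the 4-methoxyphenyl member lies 3.3 kcal/mol lower.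

The difference, the 4-methoxyphenyl member's reaction energy less the propanoyl member's, is itself a reaction energy: that of a formal exchange, the 4-methoxyphenyl member's reaction run forwards and the propanoyl member's run backwards.

Putting ωB97M-V/def2-TZVP in place of B3LYP-D3(BJ)/def2-SVP shifts the propanoyl member's reaction energy by +3.8 kcal/mol and the 4-methoxyphenyl member's by +4.2 kcal/mol; the difference was -3.7 kcal/mol and becomes -3.3 kcal/mol: a change of 0.4 kcal/mol.

For this class the count runs over 120 pairs, which draw on 97 reactions: one reaction energy shifts by 6.0 kcal/mol and a pair's difference by 1.1 kcal/mol (median sizes); in eight pairs out of ten the difference changes by 1.8 kcal/mol at most; a lower member is named at B3LYP-D3(BJ)/def2-SVP in 87 pairs; at ωB97M-V/def2-TZVP that member stays lower in 77, gives way in none, and the call is too close in 10; this pair is one of the pairs counted for the class.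

If a further pair from the class is to be judged, take the difference at ωB97M-V/def2-TZVP to be its value at B3LYP-D3(BJ)/def2-SVP: within 1.8 kcal/mol of that value eight times out of ten; in 77 of the 87 ranked pairs the lower member stays the same; one reaction energy alone shifts by 6.0 kcal/mol in the median, at least double the 1.1 kcal/mol of a difference; whether either level is right in itself, these counts do not say.

In this pair the difference changes by 0.4 kcal/mol, within the rule's 1.8 kcal/mol; and the 4-methoxyphenyl member keeps the lower reaction energy from B3LYP-D3(BJ)/def2-SVP to ωB97M-V/def2-TZVP.

How often such an estimate holds was counted on some computed cases of the class; for further cases it may hold less often.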